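How far does one group, placed on a carbon that is about to gain a bond, reach into the barrier of the step and the bonds at its transition state? The methoxycarbonyloxy member is drawn as `O=[C:5]=[C:6](F)F.COC(=O)O[C:8]#[C:4]C(F)(F)F>>COC(=O)O[C:8]1=[C:4](C(F)(F)F)[C:6](F)(F)[C:5]1=O`. The partner `O=[C:5]=[C:6](F)F` adds across the triple bond of `COC(=O)O[C:8]#[C:4]C(F)(F)F`, and the product `COC(=O)O[C:8]1=[C:4](C(F)(F)F)[C:6](F)(F)[C:5]1=O` holds a four-membered ring. C6-C4 and C5-C8 form. C6-C5 drops to a single bond, and C8-C4 is drawn triple in the reactant and double in the product. The (trimethylsilyl)methyl member brings the same partner to `C[Si](C)(C)C[C:8]#[C:4]C(F)(F)F`. The trifluoromethyl group stays on C4 in both members, and the one change sits directly on C8, a reacting atom and one end of C5-C8. Three questions are open. What happens to the barrier? How far has the new bond at the changed atom come at the transition state? What of C6-C4, at the other end of the new ring?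

What follows is electronic energy at ωB97M-V/def2-TZVP on geometries from B3LYP-D3(BJ)/def2-SVP in the gas phase, with each barrier counted from the complex of the two partners, wherever nothing else is named. On the barrier itself, going from the (trimethylsilyl)methyl member to the methoxycarbonyloxy member raises the barrier in electronic energy above the complex of the two partners at ωB97M-V/def2-TZVP//B3LYP-D3(BJ)/def2-SVP in the gas phase by 2.3 kcal/mol, from 14.7 kcal/mol to 17.0 kcal/mol.

Attention now turns to each transition state, and the bond orders are of Wiberg's kind, in the IAO basis, at B3LYP-D3(BJ)/def2-SVP. At the changed atom, the share of its change in bond order that C5-C8 has made at the transition state of the methoxycarbonyloxy member, 31%, is smaller than that at the transition state of the (trimethylsilyl)methyl member, 39%. And C6-C4? The two members are about the same in the share of its change in bond order that C6-C4 has made and the synchronicity, all at the transition state. Which new bond has come further within each member? C5-C8 is further along than C6-C4 at the transition state of the (trimethylsilyl)methyl member, and at the transition state of the methoxycarbonyloxy member, C6-C4 is less advanced than C5-C8. Over both forming bonds, on average the two forming bonds stand at 25% of their change in bond order at the transition state of the (trimethylsilyl)methyl member, and on average the two forming bonds stand at 20% of their change in bond order at the transition state of the methoxycarbonyloxy member. For the place of the saddle point on the path, the transition state is early in both members.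

Where does each step end? The reaction energy in electronic energy between the minima at the two ends of the path at ωB97M-V/def2-TZVP//B3LYP-D3(BJ)/def2-SVP in the gas phase for the (trimethylsilyl)methyl member, -70.9 kcal/mol, is higher than that for the methoxycarbonyloxy member, -78.7 kcal/mol. Returning to the barriers on the geometries' own terms, the calculation yields an 11.6 kcal/mol barrier in electronic energy above the complex of the two partners at B3LYP-D3(BJ)/def2-SVP in the gas phase for the (trimethylsilyl)methyl member beside a 13.7 kcal/mol barrier in electronic energy above the complex of the two partners at B3LYP-D3(BJ)/def2-SVP in the gas phase for the methoxycarbonyloxy member.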